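How do the endo and exo paths compare when this sulfonyl-bearing diene adds to this cyclic anhydride?

Let us begin with what the drawing gives us. The first partner is `CS(=O)(=O)[C:3]([CH:4]=[CH2:2])=[CH2:7]`. Its methylsulfonyl group sits on C3, one of the two inner carbons of the diene; the other inner carbon is C4, which bears only hydrogen. The two outer carbons are C2 and C7, and each is a bare methylene end. C7 is bonded directly to C3, and C2 is bonded to C4. The second partner is `O=C1OC(=O)[CH:1]=[CH:5]1`. Its reacting atoms are C1 and C5, joined by a double bond, and each of them carries one carbonyl carbon. Those two carbonyl carbons are linked through a ring oxygen. The anhydride is a ring of five atoms.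

Now put the partners together. The whole change as drawn is `CS(=O)(=O)[C:3]([CH:4]=[CH2:2])=[CH2:7].O=C1OC(=O)[CH:1]=[CH:5]1>>CS(=O)(=O)[C:3]1=[CH:4][CH2:2][C@H:5]2C(=O)OC(=O)[C@H:1]2[CH2:7]1`. Two bonds form, C2-C5 and C7-C1. C4-C3 rises to a double bond. C2-C4 drops to a single bond, C3-C7 drops to a single bond and C5-C1 drops to a single bond.

So where is the fork? Both paths make exactly these bonds, and they go by two names. The endo path ends in `CS(=O)(=O)[C:3]1=[CH:4][CH2:2][C@H:5]2C(=O)OC(=O)[C@H:1]2[CH2:7]1` and the exo path ends in `CS(=O)(=O)[C:3]1=[CH:4][CH2:2][C@@H:5]2C(=O)OC(=O)[C@@H:1]2[CH2:7]1`. These structures are mirror images, and the hand drawn is arbitrary, since each path gives both enantiomers. On the endo path the rest of the anhydride ring, the ring that holds C5 and C1, points towards the inner carbons C4 and C3. On the exo path that ring points away from them.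

What would one expect from the structures alone? The forecaster reasoned that on the endo path the two carbonyl groups would have a favourable overlap with the inner diene carbons. It thought that the exo path would lose that contact. It argued that the sulfonyl group would lie near one carbonyl on the endo path. The forecaster expected that repulsion between their oxygens would erode part of the endo advantage. It judged that this repulsion would be moderate. The forecaster judged that the endo path would still have the lower barrier, and that the margin would be reduced.

For the energies, read every energy as electronic energy at ωB97M-V/def2-TZVP on geometries from B3LYP-D3(BJ)/def2-SVP in the gas phase unless the sentence names something else, and every barrier as measured from the separated molecules. On the order of the two barriers, the blind forecast that the endo path would have the lower barrier holds: the barrier in electronic energy above the separated molecules at ωB97M-V/def2-TZVP//B3LYP-D3(BJ)/def2-SVP in the gas phase on the endo path, 11.5 kcal/mol, is lower than that on the exo path, 12.9 kcal/mol. The blind forecast of 2.0 kcal/mol for the gap by which the endo path would lie below the other, both barriers taken in electronic energy above the separated molecules at ωB97M-V/def2-TZVP//B3LYP-D3(BJ)/def2-SVP in the gas phase, came out 0.6 kcal/mol too large, which counts as a hit.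

The endo path is favoured over the exo path, of the paths computed: the barrier in electronic energy above the separated molecules at ωB97M-V/def2-TZVP//B3LYP-D3(BJ)/def2-SVP in the gas phase of the exo path lies 1.4 kcal/mol above that of the endo path. For comparison, the barrier in electronic energy above the separated molecules at B3LYP-D3(BJ)/def2-SVP in the gas phase on the endo path, 4.0 kcal/mol, is lower than that on the exo path, 6.1 kcal/mol. And where do the two paths end? The reaction energy in electronic energy between the separate, relaxed molecules of the two sides at ωB97M-V/def2-TZVP//B3LYP-D3(BJ)/def2-SVP in the gas phase on the endo path, -51.6 kcal/mol, and that on the exo path, -51.6 kcal/mol, are about the same.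

Now to the two transition states, where the reacting atoms form a ring of six atoms. As to how far bonds have come, the charges are IAO charges and the bond orders are of Wiberg's kind, in the IAO basis, at B3LYP-D3(BJ)/def2-SVP. Take the endo path: the optimised structure has C2-C5 at 2.24 Å and C7-C1 at 2.30 Å at the endo transition state. At the endo transition state, C2-C5 and C7-C1 are about equally far along. The exo structure shows C2-C5 at 2.33 Å and C7-C1 at 2.23 Å at the exo transition state. At the exo transition state, C7-C1 and C2-C5 are about equally far along. On the place of these saddle points along the path, the transition state is early in both paths.

Bond by bond across the pair, C2-C5 at the exo transition state, 2.33 Å, is longer than that bond at the endo transition state, 2.24 Å, and C7-C1 at the endo transition state, 2.30 Å, is longer than that bond at the exo transition state, 2.23 Å. Turning to the charges, the two paths are about the same in the charge on C2, the charge on C7, the charge on C5 and the charge on C1, all at the transition state.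

Does the C2-C5 distance at the transition state go along with the barrier?

In this pair the lower barrier in electronic energy above the separated molecules at ωB97M-V/def2-TZVP//B3LYP-D3(BJ)/def2-SVP in the gas phase goes with the shorter C2-C5 distance at the transition state.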